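How high is the barrier of the step drawn below, and which numbers can stand for it at one and the same saddle point?

The step reads `CO[C:9]1=[CH:8][O:2][C:5]1(C)C>>CO[C:9]([CH:8]=[O:2])=[C:5](C)C`. The reactant holds a ring of four atoms, three carbons and one oxygen. On this ring C9 carries a methoxy group, C8 carries one hydrogen and C5 carries two methyl groups, while O2 links C8 to C5. C9 is joined to C8 by a double bond and to C5 by a single bond. O2-C5 breaks. C8-C9 drops to a single bond, O2-C8 rises to a double bond, and C9-C5 rises to a double bond. The product has no ring: C8 is the carbon of an aldehyde group, and C9 carries the methoxy group on a new carbon-carbon double bond. The step drawn here, read from left to right, is a four-electron ring opening of a 2H-oxete.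

How high does the saddle point stand above the reactant? How far does the number move from one kind of energy to the next? From where is it counted? And where does the step end?

Unless something else is named, an energy here is an electronic energy at ωB97M-V/def2-TZVP on geometries from B3LYP-D3(BJ)/def2-SVP in the gas phase, and a barrier is counted from the reactant at its lowest located minimum. The calculation finds a 31.7 kcal/mol barrier in electronic energy above the reactant at its lowest located minimum at ωB97M-V/def2-TZVP//B3LYP-D3(BJ)/def2-SVP in the gas phase.

Next in line comes a 29.8 kcal/mol barrier in electronic energy with zero-point energy above the reactant at its lowest located minimum at ωB97M-V/def2-TZVP//B3LYP-D3(BJ)/def2-SVP in the gas phase. Going from electronic energy to electronic energy with zero-point energy at B3LYP-D3(BJ)/def2-SVP in the gas phase lowers the barrier, counted from the reactant at its lowest located minimum, by 1.9 kcal/mol.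

The enthalpy of activation is the enthalpy of the saddle point minus the enthalpy of the reactant. For this step that means a 29.9 kcal/mol barrier in enthalpy above the reactant at its lowest located minimum at ωB97M-V/def2-TZVP//B3LYP-D3(BJ)/def2-SVP in the gas phase. Going from electronic energy to enthalpy at B3LYP-D3(BJ)/def2-SVP in the gas phase lowers the barrier, counted from the reactant at its lowest located minimum, by 1.8 kcal/mol.

The free energy in its harmonic form comes out as a 29.4 kcal/mol barrier in free energy (harmonic, 1 atm) above the reactant at its lowest located minimum at ωB97M-V/def2-TZVP//B3LYP-D3(BJ)/def2-SVP in the gas phase. Going from electronic energy to free energy (harmonic, 1 atm) at B3LYP-D3(BJ)/def2-SVP in the gas phase lowers the barrier, counted from the reactant at its lowest located minimum, by 2.3 kcal/mol. With the low modes treated after Grimme, the computed value is a 29.6 kcal/mol barrier in free energy (low modes after Grimme, 1 atm) above the reactant at its lowest located minimum at ωB97M-V/def2-TZVP//B3LYP-D3(BJ)/def2-SVP in the gas phase.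

The standard state is the last thing to vary. The harmonic treatment there brings a 29.4 kcal/mol barrier in free energy (harmonic, 1 M) above the reactant at its lowest located minimum at ωB97M-V/def2-TZVP//B3LYP-D3(BJ)/def2-SVP in the gas phase. The treatment after Grimme brings a 29.6 kcal/mol barrier in free energy (low modes after Grimme, 1 M) above the reactant at its lowest located minimum at ωB97M-V/def2-TZVP//B3LYP-D3(BJ)/def2-SVP in the gas phase.

All of these numbers start from the reactant at its lowest located minimum. The minimum at the reactant end of the path is a starting point of its own, and from there the count yields a 31.7 kcal/mol barrier in electronic energy above the minimum at the reactant end of the path at ωB97M-V/def2-TZVP//B3LYP-D3(BJ)/def2-SVP in the gas phase.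

Where does the step lead? The step has a reaction energy of -21.2 kcal/mol in electronic energy between the minima at the two ends of the path at ωB97M-V/def2-TZVP//B3LYP-D3(BJ)/def2-SVP in the gas phase. The same step has a reaction energy of -26.2 kcal/mol in electronic energy between the minima at the two ends of the path at B3LYP-D3(BJ)/def2-SVP in the gas phase.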